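Before any number, class, look at what sits on the reacting atoms. Here is one member as drawn: `CS[c:9]1o[cH:6][cH:7][cH:2]1.c1cc(C[CH:5]=[O:4])co1>>CS[C@@:9]12O[C@@H:6]([CH:7]=[CH:2]1)[C@@H:5](Cc1ccoc1)[O:4]2`. One reactant, `CS[c:9]1[cH:2][cH:7][cH:6]o1`, is a furan ring with a methylsulfanyl group on C9. C9 is bonded to the ring oxygen and to C2. On the far side of that ring oxygen stands C6, which carries a hydrogen. The other reactant is an aldehyde: C5 is doubly bonded to O4, and C5 also bears a hydrogen and a methylene group.

Which bonds change? C6-C5 forms, and C9-O4 forms. In the product as drawn, C5-O4 drops to a single bond, C6-C7 drops to a single bond, C2-C9 drops to a single bond, and C7-C2 rises to a double bond. At the transition state of each of the four members, the reacting atoms C9, C2, C7, C6, C5 and O4 form a ring of six atoms.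

So what differs from member to member? The furan with the sulfur group stays the same throughout, and so does the methylene on C5. You change only the group on that methylene. The four aldehydes are `O=CCc1ccoc1` for the 3-furyl member, `O=CCc1ccco1` for the 2-furyl member, `O=CCF` for the fluoro member and `O=CCC(F)F` for the difluoromethyl member. You can sort them into two kinds by reading the drawings. The 3-furyl and 2-furyl members put a second furan ring on the methylene. That ring is attached through the carbon beside its oxygen in the 2-furyl member, and through the carbon beyond that one in the 3-furyl member. The other two members carry fluorine: one fluorine directly on the methylene in the fluoro member, two fluorines on the next carbon out in the difluoromethyl member.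

Does the attachment point of the ring matter to the barrier? Does the place of the fluorine? You need one convention here: what follows is electronic energy at ωB97M-V/def2-TZVP on geometries from B3LYP-D3(BJ)/def2-SVP in the gas phase, with each barrier counted from the separated molecules, wherever nothing else is named. Take the two members with a second furan ring: the barrier in electronic energy above the separated molecules at ωB97M-V/def2-TZVP//B3LYP-D3(BJ)/def2-SVP in the gas phase for the 2-furyl member, 17.8 kcal/mol, is lower than that for the 3-furyl member, 19.4 kcal/mol. Now turn to the two members with fluorine: the barrier in electronic energy above the separated molecules at ωB97M-V/def2-TZVP//B3LYP-D3(BJ)/def2-SVP in the gas phase for the fluoro member, 16.7 kcal/mol, is lower than that for the difluoromethyl member, 18.5 kcal/mol. Across all four members, the calculation has a range of 2.7 kcal/mol between the lowest and the highest value of the barrier in electronic energy above the separated molecules at ωB97M-V/def2-TZVP//B3LYP-D3(BJ)/def2-SVP in the gas phase in the series.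

What else changes from member to member? Start with the product end of the drawing. In rising order of the reaction energy in electronic energy between the separate, relaxed molecules of the two sides at ωB97M-V/def2-TZVP//B3LYP-D3(BJ)/def2-SVP in the gas phase: the 2-furyl member, -1.7 kcal/mol, and the fluoro member, -1.6 kcal/mol, and the difluoromethyl member, -1.4 kcal/mol, about the same; the 3-furyl member, 0.2 kcal/mol.

Now go to the transition state and take the two forming bonds one at a time. In rising order of the length of C6-C5 at the transition state: the 3-furyl member, 1.72 Å; the 2-furyl member, 1.76 Å, and the fluoro member, 1.76 Å, and the difluoromethyl member, 1.77 Å, about the same. In rising order of the length of C9-O4 at the transition state: the 3-furyl member, 2.09 Å, and the 2-furyl member, 2.10 Å, and the fluoro member, 2.10 Å, about the same; the difluoromethyl member, 2.14 Å.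

Lengths are one way to ask how far a bond has come. Bond orders are another, and the bond orders are of Wiberg's kind, in the IAO basis, at B3LYP-D3(BJ)/def2-SVP. Where on the path does the saddle point stand? The transition state is central in all four members. What about the forming bonds as a pair? The two forming bonds have made 57% of their change in bond order on average at the transition state of the 3-furyl member, and the two forming bonds have made 54% of their change in bond order on average at the transition state of the 2-furyl member. For the remaining two, the two forming bonds have made 54% of their change in bond order on average at the transition state of the fluoro member, and the two forming bonds have made 52% of their change in bond order on average at the transition state of the difluoromethyl member.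

Which of the two new bonds has come further? C6-C5 is further along than C9-O4 at the transition state of the 3-furyl member, and C6-C5 is further along than C9-O4 at the transition state of the 2-furyl member. Likewise, at the transition state of the fluoro member, C6-C5 is further along than C9-O4, and C6-C5 is further along than C9-O4 at the transition state of the difluoromethyl member.

One question remains for you: how evenly do the two bonds change? You read a synchronicity of 0.64 at the transition state of the 3-furyl member beside a synchronicity of 0.65 at the transition state of the 2-furyl member. The two members with fluorine give a synchronicity of 0.66 at the transition state of the fluoro member and a synchronicity of 0.62 at the transition state of the difluoromethyl member.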